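What is the barrier of the step below in two kinds of calculation, where does the difference stand among the steps of its class, and what is to be allowed for on a next step of that class? The groups at the reacting atoms can be read off the reaction as drawn, `C[S@:4](=[O:3])[C@@H:2]1C(=O)CCC[CH2:9]1>>C[S:4][OH:3].O=C1CCC[CH:9]=[CH:2]1`. As drawn, from left to right, this step is a sulfoxide syn elimination.

The reactant, `C[S@:4](=[O:3])[C@H:2]1[CH2:9]CCCC1=O`, is a six-membered ring ketone with a methylsulfinyl group on the ring. That group stands on C2, the ring carbon next to the carbonyl carbon. Besides S4, C2 bears one hydrogen, and it is a stereocentre; the sulfur S4 is a stereocentre as well. S4 carries the methyl group and O3, drawn with a double bond, and it has C2 as its third neighbour. C9 is the other ring neighbour of C2, a methylene carbon with two hydrogens, of which H9 is the one that moves. Three further methylene carbons link C9 to the carbonyl carbon.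

H9 and O3 are the two ends of the one bond that forms: H9-O3 forms. Two bonds break, H9-C9 and C2-S4. C9-C2 rises to a double bond. The small product, `C[S:4][OH:3]`, has the sulfur S4 with its methyl group and O3, now singly bonded, and O3 bears the former H9. The ring product, `O=C1[CH:2]=[CH:9]CCC1`, keeps its six ring atoms and the ketone, and C2 and C9 each bear one hydrogen.

Counted from the reactant at its lowest located minimum: electronic energies, gas phase, geometries from B3LYP-D3(BJ)/def2-SVP throughout. This step's barrier is 18.2 kcal/mol at B3LYP-D3(BJ)/def2-SVP and 25.4 kcal/mol at B3LYP-D3(BJ)/def2-TZVP: it moves by +7.2 kcal/mol. Of its class 35 steps are computed alike: for them that move has a median of +6.5 kcal/mol, and eight of ten lie between +6.0 kcal/mol and +7.2 kcal/mol: this step lies at the upper edge of that span. For a next step of this class computed alike: add the class's median to the barrier at B3LYP-D3(BJ)/def2-SVP and allow for 0.7 kcal/mol: in eight of ten or more of these steps the sum lay that near the barrier at B3LYP-D3(BJ)/def2-TZVP. This step's own sum, 24.7 kcal/mol, misses its barrier at B3LYP-D3(BJ)/def2-TZVP by 0.7 kcal/mol: within the allowance; with nothing added the two barriers lie 7.2 kcal/mol apart; this step is one of the 35 steps counted. With the geometries unchanged, a better level, ωB97M-V/def2-TZVP, gives this step a barrier of 33.3 kcal/mol.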